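Start where nothing has yet changed. Two molecules lie side by side: `C[NH:5][CH3:1]`, a secondary amine whose nitrogen N5 carries a hydrogen and two methyl groups, one of them C1, and `C/[N:6]=[NH+:4]/[O-:2]`, in which N6 bears a methyl group and is drawn with a double bond to the positively charged N4, which in turn holds the negatively charged O2. The product is a single chain, `C[N:6]([NH:5]C)[NH:4][O:2][CH3:1]`.

What has to happen to get from one to the other? Reading the drawings atom by atom gives the list. N6-N5 forms, joining the amine nitrogen to the methyl-bearing nitrogen of the partner. C1-O2 forms, placing a methyl group on oxygen. C1-N5 breaks, so the methyl carbon C1 leaves the nitrogen that held it. N6-N4 drops to a single bond. The reacting atoms C1, N5, N6, N4 and O2 make up a ring of five atoms at the transition state.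

That list leaves open what a sceptic wants to know. Do the three bond changes run side by side, or one by one? Where on the path does the top of the climb lie? How high is it?

Before any figure can be trusted its meaning has to be fixed. On the energies, what follows is electronic energy at B3LYP-D3(BJ)/def2-SVP in the gas phase wherever nothing else is named, with each barrier counted from the complex of the two partners. On the bookkeeping of electrons, the charges are IAO charges and the bond orders are of Wiberg's kind, in the IAO basis.

Now walk along the path. The first thing to check is the contact between the two nitrogens, set against the state of the methyl group: is C1 still held by N5, and does O2 feel it yet? In the calculation, 24% into the stretch of the path in which the bonds change, the electronic energy at B3LYP-D3(BJ)/def2-SVP in the gas phase stands at 78.3 kcal/mol above the complex of the two partners; N6-N5 is 1.62 Å long (bond order 0.66), C1-O2 is 2.46 Å long (0.04), C1-N5 is 1.50 Å long (0.96).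

The next matter is the methyl carbon itself. It has one partner to leave and another to reach, and the place to inspect it is beyond the top of the climb, where both of its contacts can be read side by side with the bond between the nitrogens. There, 76% into that stretch the energy stands at 85.8 kcal/mol; N6-N5 is 1.38 Å long (bond order 1.04), C1-O2 is 1.99 Å long (0.64), C1-N5 is 2.26 Å long (0.20).

Two snapshots are still only snapshots, and the question of sequence needs its own answer over the whole course. For the new bond between the nitrogens and the bond that C1 gives up, along the path N6-N5 changes before C1-N5. For the two new bonds, along the path C1-O2 lags behind N6-N5.

Where, then, is the summit? On the scale used above, the transition state comes at 54% of the stretch of the path in which the bonds change.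

Last comes the height, which decides what such a methyl transfer costs. The path's own summit stands for a barrier of 96.3 kcal/mol in electronic energy above the complex of the two partners at B3LYP-D3(BJ)/def2-SVP in the gas phase. One figure from one method invites the question of what a second method makes of the same geometries, and the recomputed energy yields a barrier of 94.0 kcal/mol in electronic energy above the complex of the two partners at ωB97M-V/def2-TZVP//B3LYP-D3(BJ)/def2-SVP in the gas phase.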